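The forecaster's first thought on seeing the two structures was of six atoms that should shift their bonds in one cyclic move.

The drawings themselves are plain enough to read. In `[CH2:9]=[CH:5][C@H:2]([O:8][C:7](=[NH:3])C(F)(F)F)C(F)(F)F` the carbon C2 carries a trifluoromethyl group, the oxygen O8 and a vinyl group made up of C5 and C9. O8 is joined to C7, and C7 carries the second trifluoromethyl group and a double bond to the nitrogen N3, which has one hydrogen on it. In `[O:8]=[C:7]([NH:3][CH2:9]/[CH:5]=[CH:2]\C(F)(F)F)C(F)(F)F` the nitrogen is joined to the end carbon C9, and O8 is no longer joined to C2. Both trifluoromethyl groups stay on the carbons that carried them. So N3-C9 forms and O8-C2 breaks. C7-O8 rises to a double bond and C2-C5 rises to a double bond. N3-C7 drops to a single bond and C5-C9 drops to a single bond.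

As drawn, from left to right, this step is a [3,3]-sigmatropic rearrangement of an allylic imidate to an amide (the Overman type).

A synthetic chemist would look hard at those two trifluoromethyl groups, and the forecaster did the same. The forecaster reasoned that the group on C7 should make N3 a poorer nucleophile and slow the bond to C9. It reasoned that the group on C2 should work against positive charge at that carbon as O8-C2 stretches. Both effects should push the barrier above that of the same rearrangement without these groups.

For the geometry, the forecaster reasoned that such a shift should be fairly synchronous. It expected O8-C2 to be clearly stretched at the transition state. It expected N3-C9 to stand somewhat longer than O8-C2, since oxygen should be the better leaving partner. The forecaster judged that the transition state would be central, resembling neither end of the path.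

Now for the climb itself, and the convention comes with it: unless something else is named, an energy here is an electronic energy at ωB97M-V/def2-TZVP on geometries from B3LYP-D3(BJ)/def2-SVP in the gas phase, and a barrier is counted from the reactant at its lowest located minimum. For this rearrangement the calculation gives a barrier of 41.4 kcal/mol in electronic energy above the reactant at its lowest located minimum at ωB97M-V/def2-TZVP//B3LYP-D3(BJ)/def2-SVP in the gas phase. The blind forecast of 27.0 kcal/mol for the barrier in electronic energy above the reactant at its lowest located minimum at ωB97M-V/def2-TZVP//B3LYP-D3(BJ)/def2-SVP in the gas phase came out 14.4 kcal/mol too low.

As for the shape of the route, the path runs in one stage. Across the whole step the computed balance is a reaction energy of -16.6 kcal/mol in electronic energy between the separate, relaxed molecules of the two sides at ωB97M-V/def2-TZVP//B3LYP-D3(BJ)/def2-SVP in the gas phase.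

A chemist's next question is what the saddle point looks like. At the transition state the reacting atoms form a ring of six atoms, in a chair. Take the bond that breaks. The path opens with O8-C2 measuring 1.43 Å at the reactant end of the path, and the optimised saddle point has O8-C2 measuring 1.88 Å at the transition state. The forecast of 1.95 Å for O8-C2 came out 0.07 Å too long, which counts as a hit.

The new bond is the other half of the job. The path closes with N3-C9 measuring 1.45 Å at the product end of the path, and the saddle point has N3-C9 measuring 2.09 Å at the transition state. The forecast of 2.10 Å for N3-C9 came out 0.01 Å too long, which counts as a hit.

Lengths alone leave the electrons out of the account, and the remaining bonds of the ring deserve a look too. For those electrons, by bond order is meant the Wiberg bond order in the IAO basis, by charge the IAO charge, at B3LYP-D3(BJ)/def2-SVP. The two reacting bonds carry a bond order of 0.36 for N3-C9 at the transition state and a bond order of 0.44 for O8-C2. Around the carbon C7 the calculation has a bond order of 1.33 for C7-O8 and a bond order of 1.59 for N3-C7. Along the old vinyl chain it has a bond order of 1.36 for C2-C5 and a bond order of 1.48 for C5-C9.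

Charges can be read in pairs, each atom at two points of the path. The oxygen that loses its bond to C2 shows -0.32 e on O8 at the reactant end of the path beside -0.42 e on O8 at the transition state. The end carbon of the vinyl group shows -0.27 e on C9 at the reactant end of the path beside -0.13 e on C9 at the transition state.

How far have the two reacting bonds come at the saddle point? N3-C9 has covered 36% of the way to its product bond order, and O8-C2 has covered 52% of the way to its product bond order. The two forming and breaking bonds have made 44% of their change in bond order on average, with a synchronicity of 0.82 at the transition state.

On the look of the transition state, the blind forecast that the transition state would be central holds: the transition state is central.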